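We start with what sits on the reacting atoms in `FC(F)(F)[C:5]([CH:9]=[CH2:3])=[CH2:2].CCC(=O)[C:6](C)=[CH2:7]>>CCC(=O)[C@@:6]1(C)[CH2:2][C:5](C(F)(F)F)=[CH:9][CH2:3][CH2:7]1`. The trifluoromethyl group stands on C5, next to the methylene end C2, and C6 carries a methyl group and the propanoyl group beside the methylene end C7. The other diene end, C3, is a methylene attached to C9. The new bonds are C3-C7 and C2-C6, so a six-membered ring closes. C9-C5 rises to a double bond, and C3-C9, C5-C2 and C7-C6 each drop to a single bond. The step drawn here, read from left to right, is a Diels-Alder reaction. We follow the endo path, with the ketone's carbonyl group s-cis to the C7-C6 double bond.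

The forecaster reasoned that the trifluoromethyl group would pull density out of the diene and weaken its push toward the ketone. It reasoned that the methyl on C6 and the trifluoromethyl group would press on each other, and that this would push the barrier above that of an unsubstituted diene with a simple vinyl ketone. The forecaster expected the conversion of two pi bonds into two sigma bonds to release a great deal of energy. It thought that the quaternary center and the lost conjugation between ketone and alkene should take some of that back, and that the release should be a bit smaller than in the simplest parent reaction.

So how high is the climb? Unless something else is named, an energy here is an electronic energy at ωB97M-V/def2-TZVP on geometries from B3LYP-D3(BJ)/def2-SVP in the gas phase and a barrier is counted from the separated molecules. The calculation arrives at a barrier that comes to 16.3 kcal/mol above the separated molecules, in electronic energy at ωB97M-V/def2-TZVP//B3LYP-D3(BJ)/def2-SVP in the gas phase. The blind forecast of 23.0 kcal/mol for the barrier in electronic energy above the separated molecules at ωB97M-V/def2-TZVP//B3LYP-D3(BJ)/def2-SVP in the gas phase proved 6.7 kcal/mol too high.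

Now we walk through the kinds of energy. With zero-point energy we have a barrier that comes to 17.9 kcal/mol above the separated molecules, in electronic energy with zero-point energy at ωB97M-V/def2-TZVP//B3LYP-D3(BJ)/def2-SVP in the gas phase. Enthalpy gives a barrier that comes to 17.1 kcal/mol above the separated molecules, in enthalpy at ωB97M-V/def2-TZVP//B3LYP-D3(BJ)/def2-SVP in the gas phase.

The free energy of activation is the difference in Gibbs free energy between the saddle point and the reactants, the quantity that enters the rate constant in transition state theory. Here we find a barrier that comes to 32.0 kcal/mol above the separated molecules, in free energy (harmonic, 1 atm) at ωB97M-V/def2-TZVP//B3LYP-D3(BJ)/def2-SVP in the gas phase. The low modes are next, and with them we reach a barrier that comes to 32.5 kcal/mol above the separated molecules, in free energy (low modes after Grimme, 1 atm) at ωB97M-V/def2-TZVP//B3LYP-D3(BJ)/def2-SVP in the gas phase. The change of standard state brings a barrier that comes to 30.1 kcal/mol above the separated molecules, in free energy (harmonic, 1 M) at ωB97M-V/def2-TZVP//B3LYP-D3(BJ)/def2-SVP in the gas phase. With the low modes treated as before, we arrive at a barrier that comes to 30.6 kcal/mol above the separated molecules, in free energy (low modes after Grimme, 1 M) at ωB97M-V/def2-TZVP//B3LYP-D3(BJ)/def2-SVP in the gas phase.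

Now we keep the geometries and change the method. One set of structures, the saddle point and the minima on both sides as optimised at B3LYP-D3(BJ)/def2-SVP, gives a barrier in electronic energy above the separated molecules in the gas phase of 8.5 kcal/mol at B3LYP-D3(BJ)/def2-SVP, 8.4 kcal/mol at B3LYP-D3(BJ)/6-31G(d), 15.4 kcal/mol at ωB97X-D/6-311+G(d,p), 12.7 kcal/mol at ωB97X-D/def2-SVP and 16.3 kcal/mol at ωB97M-V/def2-TZVP. From B3LYP-D3(BJ)/def2-SVP to B3LYP-D3(BJ)/6-31G(d)//B3LYP-D3(BJ)/def2-SVP the barrier, counted from the separated molecules, moves by 0.1 kcal/mol: the two values count as about the same; both barriers are in electronic energy in the gas phase. From B3LYP-D3(BJ)/def2-SVP to ωB97X-D/def2-SVP//B3LYP-D3(BJ)/def2-SVP the barrier, counted from the separated molecules, rises by 4.2 kcal/mol; both barriers are in electronic energy in the gas phase. From B3LYP-D3(BJ)/def2-SVP to ωB97X-D/6-311+G(d,p)//B3LYP-D3(BJ)/def2-SVP the barrier, counted from the separated molecules, rises by 6.9 kcal/mol; both barriers are in electronic energy in the gas phase.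

Last comes where the step leads. The step has a reaction energy that comes to -45.3 kcal/mol between the minima at the two ends of the path, in electronic energy at ωB97M-V/def2-TZVP//B3LYP-D3(BJ)/def2-SVP in the gas phase. The calculation also has a reaction energy that comes to -42.5 kcal/mol between the minima at the two ends of the path, in electronic energy at B3LYP-D3(BJ)/def2-SVP in the gas phase. We note a reaction energy that comes to -49.3 kcal/mol between the separate, relaxed molecules of the two sides, in electronic energy at ωB97M-V/def2-TZVP//B3LYP-D3(BJ)/def2-SVP in the gas phase. The blind forecast of -34.0 kcal/mol for the reaction energy in electronic energy between the separate, relaxed molecules of the two sides at ωB97M-V/def2-TZVP//B3LYP-D3(BJ)/def2-SVP in the gas phase proved 15.3 kcal/mol too high.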